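`C/[N+:9]([CH2-:8])=[CH:1]/C#N.FC(F)(F)[CH:5]=[CH2:7]`

As drawn, the reacting carbon C1 bears a cyano group and one hydrogen, the reacting carbon C8 is a methylene end with the formal negative charge, and the nitrogen N9 between them bears a methyl group and the formal positive charge; in the alkene, the reacting carbon C5 bears a trifluoromethyl group and one hydrogen, and the reacting carbon C7 is a terminal methylene: `C/[N+:9]([CH2-:8])=[CH:1]/C#N.FC(F)(F)[CH:5]=[CH2:7]>>C[N:9]1[CH2:8][C@@H:5](C(F)(F)F)[CH2:7][C@@H:1]1C#N`. As drawn, from left to right, this step is a 1,3-dipolar cycloaddition of an azomethine ylide to an alkene. The ylide is neutral overall, and its reacting chain runs C1, N9, C8: the nitrogen is joined to C1 by a drawn double bond and to C8 by a drawn single bond. The two carbon ends of this chain, C1 and C8, are the atoms that bond to the alkene. The alkene carbons C5 and C7 are joined by a double bond, and the trifluoromethyl group stands on C5 alone, so the two ends of that double bond differ. The labels pair the atoms: C1 meets the methylene carbon C7, and C8 meets C5, the carbon with the trifluoromethyl group. Two bonds form, C1-C7 and C8-C5, and C7-C5 and C1-N9 each drop to a single bond. The new ring has five members, N9, C8, C5, C7 and C1, and the drawn product carries no formal charges. In it, N9 keeps its methyl group, C1 bears the cyano group, C5 bears the trifluoromethyl group, and C7 stands between these two substituted ring carbons. C1 and C5 are both drawn as stereocentres. Gas phase, electronic energies, barriers from the complex of the two partners; the geometries come from B3LYP-D3(BJ)/def2-SVP. Counted from the separated molecules this step's barrier at M06-2X/def2-TZVP is negative, -1.9 kcal/mol: the two first bind to a complex 7.4 kcal/mol below them, and the saddle point still lies below where they started; so the barriers here count from that complex. Between M06-2X/def2-TZVP and ωB97M-V/def2-TZVP this step's barrier moves by -0.4 kcal/mol: from 5.5 kcal/mol to 5.1 kcal/mol. Over 308 steps of the class, computed alike, that change has a median of -0.3 kcal/mol; its middle eight tenths run from -0.6 kcal/mol to +0.2 kcal/mol: this step lies inside that span. A small median move, -0.3 kcal/mol: what counts on a next step of this class computed alike is the allowance, 0.5 kcal/mol around the barrier at M06-2X/def2-TZVP with the median added: it held in eight of ten or more of these steps. For this step too the sum came within the allowance: 5.2 kcal/mol, 0.1 kcal/mol from its barrier at ωB97M-V/def2-TZVP; with nothing added the two barriers lie 0.4 kcal/mol apart; this step is itself among the 308 steps counted.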